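`CCc1nc(-c2cnc3ccc(-c4cc[c:4]([I:1])cc4)cc3c2)no1.[Cu:2]<-1(<-[n]2c(cccc2)-c2cccc[n]21)[N:3]1C(=O)CCC1>>[Cu:2]<-1(<-[n]2c(cccc2)-c2cccc[n]21)([c:4]1ccc(cc1)-c1ccc2ncc(-c3nc(on3)CC)cc2c1)([N:3]1CCCC1=O)[I:1]`. This is an aryl iodide meeting a copper complex. Start at the ethyl end of the organic partner. The ethyl group sits on a carbon of a five-membered oxadiazole ring, next to the ring oxygen. The oxadiazole carbon between the ring nitrogens is joined to the pyridine half of a quinoline. The benzene half of that quinoline is joined to a further benzene ring, and para to that join stands C4, which holds iodine I1. That iodine ends the organic partner, and the walk crosses to the metal. Both energies and geometries stem from OrbMol v2 (a neural network potential). At the start Cu2 holds bipyridine and a deprotonated pyrrolidinone. The bipyridine holds Cu2 through both of its ring nitrogens, and the five-membered lactam holds it through N3, the ring nitrogen beside the carbonyl. In kind, the step is an oxidative addition of an aryl halide to a neutral copper complex. In the drawing Cu2-C4 and Cu2-I1 form while C4-I1 breaks. The bipyridine and the lactam stay on Cu2 from one end of the drawing to the other, and the oxadiazole and the quinoline stay as drawn.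

The drawing leaves several things open. Which spin state does the complex carry? The complex was taken as a singlet throughout. How do the partners sit before the step begins? At the start the two drawn molecules make up a single complex. At the start the aryl halide lies beside the complex and is not bound to Cu2, so the barrier holds its whole approach.

How much of the old bond is left as the step passes its top? At the saddle point C4-I1 is 2.47 Å; it is 2.09 Å in the reactant form and 3.05 Å in the product form. How firmly is the iodine held by then? Cu2-I1 is 2.51 Å in the transition structure and 2.49 Å in the product form. And how far along is the aryl carbon? Cu2-C4 goes from 2.02 Å at the saddle to 1.90 Å in the product form. Does the lactam nitrogen move as well? Cu2-N3 runs from 1.97 Å at the saddle to 1.89 Å in the product form. What shape do these atoms take around the metal? The angle C4-Cu2-I1 is 65° in the transition structure and 87° in the product form. The angle N3-Cu2-C4 is 91° at the saddle point and 84° in the product form.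

What does all of this cost in energy? OrbMol v2 imitates ωB97M-V/def2-TZVPD, and a small network trained at this level on similar steps corrected the electronic energies. The electronic energies hold no zero-point energy. The zero is the starting minimum, with gas-phase electronic energy. The forward step carries an activation barrier of 26.7 kcal/mol. Just one starting arrangement and conformer of the partners was followed. The second minimum sits 21.6 kcal/mol above the first. The product form faces a barrier of 5.1 kcal/mol for the way back. The other steps of the cycle were left out. One nitrogen of the chelating ligand is held only loosely by copper once this step has ended.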